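`[CH:8]#[N+:3][CH2-:4].CCOC(=O)[CH:1]=[C:9](C)C>>CCOC(=O)[C@H:1]1[CH2:4][N:3]=[CH:8][C:9]1(C)C`

`C[C:8]#[N+:3][CH2-:4].CCOC(=O)[CH:1]=[C:9](C)C>>CCOC(=O)[C@@H:1]1[CH2:4][N:3]=[C:8](C)[C:9]1(C)C`

As drawn, from left to right, either reaction is a 1,3-dipolar cycloaddition of a nitrile ylide to an alkene.

Same in the hydrogen member and the methyl member: the alkene partner. It is an ethyl ester of an unsaturated acid, with C1 carrying the ester group and one hydrogen, double-bonded to C9, which carries two methyl groups. Also the same is the nitrile ylide's reacting chain: C8 triple-bonded to N3, and N3 bonded to the methylene end C4, with a formal plus on N3 and a formal minus on C4.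

Two bonds form in both reactions: C4-C1 and C8-C9. So the methylene end of the ylide lands on the ester-bearing carbon, and C8 lands on the carbon with the two methyl groups. C9-C1 drops to a single bond, and C8-N3 to a double bond. As drawn, no bond breaks.

The one thing that changes is the group on C8: hydrogen in the hydrogen member, methyl in the methyl member. It sits directly on a reacting atom, one end of the new bond C8-C9.

Each product is a neutral five-membered ring of four carbons and one nitrogen, with one carbon-nitrogen double bond. In it, C1 carries the ester group, C9 the two methyl groups, and C8 the varied group.

The two barriers have the same kind of zero: the separated molecules; all barriers here are electronic energies in the gas phase; two barriers that lie 1.0 kcal/mol or less apart count as too close to call; each structure is the one optimised at B3LYP-D3(BJ)/def2-SVP, whatever the level of its energy.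

At M06-2X/def2-TZVP, the hydrogen member has a barrier of 4.9 kcal/mol and the methyl member one of 3.1 kcal/mol: the two lie 1.8 kcal/mol apart, and the methyl member has the lower barrier.

For the hydrogen member the barrier at ωB97M-V/def2-TZVP is 4.9 kcal/mol, for the methyl member it is 3.0 kcal/mol; the methyl member's is the lower by 1.9 kcal/mol.

With the change of level the hydrogen member's barrier moves by 0.0 kcal/mol and the methyl member's by -0.1 kcal/mol; with its sign, as the methyl member's barrier less the hydrogen member's, the gap reads -1.8 kcal/mol and then -1.9 kcal/mol: a move of 0.1 kcal/mol.

For the 72 pairs counted in this class, which 93 reactions make up, 0.3 kcal/mol is the median size of a barrier's move and 0.2 kcal/mol that of a gap's; eight of ten gaps move by 0.4 kcal/mol or less; 62 of the pairs have a gap that is called at M06-2X/def2-TZVP: at ωB97M-V/def2-TZVP the order is kept in 59 of these, turned round in none and too close to call in 3; this pair is one of those counted.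

As for a further pair of this class, the estimate of the gap at ωB97M-V/def2-TZVP is the gap at M06-2X/def2-TZVP, to within 0.4 kcal/mol in eight cases of ten; against a gap's 0.2 kcal/mol, a barrier's own median move is 0.3 kcal/mol: more, but not twice as much; none of these numbers says how accurate either level is.

The gap of this pair moves by 0.1 kcal/mol, which lies within the 0.4 kcal/mol that covers eight cases of ten; the methyl member has the lower barrier at M06-2X/def2-TZVP and at ωB97M-V/def2-TZVP alike: the order holds.

How often such an estimate holds was counted on some computed cases of the class; for further cases it may hold less often.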